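How close can someone come to this step's barrier and its forming bond from the drawing alone?

The forecaster could see the structures, the bonds that change and what was asked; it could see no number of the calculation. Let us look at what it had in front of it: `Fc1cn2c(nc1N1C[C@H](CC1)[NH:4][CH:7]C)c(-c1c(cc(cc1)F)F)cc(C(=O)O)c2=O.[CH2:8]=[CH:5]C(OC)=O>>c1(F)cc(ccc1-c1c2n(c(c(c1)C(=O)O)=O)cc(F)c(n2)N1CC[C@H]([NH:4][C@@H:7]([CH2:8][CH:5]C(=O)OC)C)C1)F`

The step is an attack of a carbon radical on an alkene with an acceptor group.

In the substrate, C7 carries a methyl group and is bonded to N4. In the methyl acrylate, C8 is the unsubstituted end of the alkene and C5 carries the ester group. C7-C8 forms, and C8-C5 becomes single.

The forecaster reasoned that the lone pair on N4 would make C7 a strongly nucleophilic radical. It expected the acrylate to be a good acceptor. The forecaster thought that polar charge transfer should stabilise the transition state. It also reasoned that the same lone pair would stabilise the reactant radical, and that part of this gain should be lost as C7 pyramidalised. The forecaster assumed that the weak attraction between the bound partners would add to the climb. It judged that these effects would balance at one figure for the barrier.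

For the forming bond, the forecaster expected a clearly exothermic step because the alkene's pi bond would give way to a new single bond and a stabilised radical would form. It concluded that the transition state should be early, with a long forming bond. On those grounds, the forecaster guessed one distance for C7-C8.

Now let us turn to the calculation. The measure is gas-phase electronic energy, from the complex of the two partners.

Both energies and geometries are those of OrbMol v2, a neural network potential.

How high is the climb? The calculation finds a 2.9 kcal/mol barrier. Just one starting arrangement and conformer of the partners was followed.

The blind forecast of 8.0 kcal/mol for the barrier ended up 5.1 kcal/mol too high.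

For the step as a whole, there is a reaction energy that comes to -18.2 kcal/mol from the first minimum to the last.

Next come the geometries, one bond at a time. The alkene bond appears with C8-C5 at 1.33 Å at the reactant end of the path, C8-C5 measuring 1.36 Å in the transition state and C8-C5 measuring 1.48 Å at the path's product end. The carbon-nitrogen bond at the radical centre appears with C7-N4 of length 1.39 Å at the path's start, C7-N4 measuring 1.37 Å in the transition state and C7-N4 measuring 1.46 Å in the path's last minimum.

The remaining bond is the new one, with C7-C8 of length 1.56 Å at the product end of the path. The saddle point shows C7-C8 measuring 2.31 Å at the saddle.

The guess of 2.30 Å for C7-C8 came out 0.01 Å too short. The potential stands in for ωB97M-V in def2-TZVPD.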